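One molecule, `CC[C:8]#[N+:2][N-:3]C`, offers a chain of three reacting atoms: C8, N2 and N3. An ethyl group sits on C8 and a methyl group sits on N3, and the formal charges stand on N2 (plus) and N3 (minus). The other molecule, `CC/[CH:6]=[CH:7]/C`, is a trans alkene with an ethyl group on C6 and a methyl group on C7.

Which atoms can join? The two ends of the chain, C8 and N3, must each find an alkene carbon, and there are two ways to pair them. Path 2 pairs C8 with C6 and N3 with C7, as in `CC[C:8]#[N+:2][N-:3]C.CC/[CH:6]=[CH:7]/C>>CC[C:8]1=[N:2][N:3](C)[C@H:7](C)[C@H:6]1CC`: C8-C6 forms and N3-C7 forms. Path 1 pairs C8 with C7 and N3 with C6, as in `CC[C:8]#[N+:2][N-:3]C.CC/[CH:6]=[CH:7]/C>>CC[C:8]1=[N:2][N:3](C)[C@@H:6](CC)[C@@H:7]1C`: C8-C7 forms and N3-C6 forms. On either path two bonds form, a five-membered ring closes through C8, N2, N3 and both alkene carbons, the C8-N2 triple bond drops to a double bond, and the alkene double bond drops to a single bond. The products differ in where the two groups end up: path 2 leaves the ethyl group on the ring carbon joined to C8 and the methyl group on the ring carbon joined to N3, and path 1 swaps them.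

Which path should have the lower barrier? The forecaster reasoned that two plain alkyl groups would give the alkene no strong electronic bias. It reasoned that the carbon-carbon bond would lead in the transition state and be tighter than the nitrogen-carbon bond. The forecaster thought that a group on the carbon bonding to C8 would therefore feel the ethyl group on C8 closely. It judged that the ethyl group of the alkene would do better on the carbon bonding to N3, with the methyl group on the carbon bonding to C8. The forecaster expected that path 1 would have the lower barrier.

The level is ωB97M-V/def2-TZVP//B3LYP-D3(BJ)/def2-SVP in the gas phase, the energies are given in electronic energy and a barrier is counted from the separated molecules, unless something else is named. Concerning the two barriers, the blind forecast that path 1 would have the lower barrier does not hold: the barrier in electronic energy above the separated molecules at ωB97M-V/def2-TZVP//B3LYP-D3(BJ)/def2-SVP in the gas phase on path 2, 7.4 kcal/mol, and that on path 1, 7.3 kcal/mol, are about the same.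

How far have the new bonds come at the saddle point of each path? Charges are IAO charges and bond orders are Wiberg bond orders in the IAO basis, at B3LYP-D3(BJ)/def2-SVP. On the way to the ring, C8-C6 has made 26% of its change in bond order at the transition state of path 2, and N3-C7 has made 22% of its change in bond order. The other pairing has its own pair of values: C8-C7 has made 24% of its change in bond order at the transition state of path 1, and N3-C6 has made 20% of its change in bond order. The transition state is early in both paths.

What separates the two barriers in number? The barrier in electronic energy above the separated molecules at ωB97M-V/def2-TZVP//B3LYP-D3(BJ)/def2-SVP in the gas phase of path 1 and that of path 2 lie 0.1 kcal/mol apart, which counts as about the same. Path 1 and path 2 lie too close to name a winner.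

Where do the paths stand in charge? The alkene carbons are the atoms that trade partners between the paths. The calculation places -0.16 e on C6 at the transition state of path 2 and -0.12 e on C7. The alkene carbons of the other pairing carry -0.15 e on C7 at the transition state of path 1 and -0.12 e on C6. At the ends of the chain, the two paths are about the same in the charge on C8 and the charge on N3, all at the transition state.

What of the products? Both rings are reached from the same separated molecules. The reaction energy in electronic energy between the separate, relaxed molecules of the two sides at ωB97M-V/def2-TZVP//B3LYP-D3(BJ)/def2-SVP in the gas phase on path 2, -71.2 kcal/mol, and that on path 1, -71.3 kcal/mol, are about the same.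

A last question is how the barriers read at the level used for the geometries. The barrier in electronic energy above the separated molecules at B3LYP-D3(BJ)/def2-SVP in the gas phase on path 2, 3.6 kcal/mol, and that on path 1, 3.6 kcal/mol, are about the same.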